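`CC1(C)[C:3](=O)[C:5]1(C)/[N:6]=[N:4]/C`

What happens to the bonds N4-C3, C3-C5, C5-N6 and N4-N6 in `CC1(C)[C:3](=O)[C:5]1(C)/[N:6]=[N:4]/C>>CC1(C)[C:3](=O)[N:4](C)[N:6]=[C:5]1C`? The class of this step gathers steps that start from one molecule, drawn from a public data set and recomputed at one level, in each of which, as here, a carbon-nitrogen bond forms, a carbon-carbon bond breaks, a carbon-nitrogen single bond becomes a double bond and a nitrogen-nitrogen double bond becomes a single bond. Of a structure only the changing bonds, and which of them have an atom in common, decide on membership; 10 non-hydrogen atoms is the largest member's size.

What is the molecule at the start? The reactant `C/[N:4]=[N:6]/[C:5]1(C)[C:3](=O)C1(C)C` is a cyclopropanone: a three-membered ring of the carbonyl carbon C3, the carbon C5 and a third carbon that carries two methyl groups. C5 bears a methyl group of its own and, through N6, an azo group. The other nitrogen of that group, N4, bears a methyl group. In the drawing, N4 and C3 are linked through N6 and C5 alone.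

What changes at the carbonyl carbon? N4-C3 forms. C3-C5 breaks, and the three-membered ring opens with it. C3 exchanges C5 for N4 as a bonding partner.

What changes along the chain from C5 to N4? C5-N6 rises to a double bond, and N4-N6 drops to a single bond.

How are the reacting atoms arranged at the saddle point? C3, C5, N6 and N4 form a ring of four atoms there.

What is new in the product? The product `C[C:5]1=[N:6][N:4](C)[C:3](=O)C1(C)C` has a five-membered ring that holds the two nitrogens side by side. N4 now bears the carbonyl carbon C3 beside its methyl group, as the nitrogen of an amide. C5 now bears its methyl group and a double bond to N6.

In this class one molecule passes through the saddle point; level, geometries and harmonic frequencies: B3LYP-D3(BJ)/def2-SVP; an ideal gas, 298.15 K, 1 atm; barriers count from the minimum at the reactant end of the path. The Gibbs free energy of activation is the electronic barrier plus the changes in zero-point energy and thermal enthalpy, plus the entropy term, which is minus the temperature times the change in entropy. -0.3 kcal/mol: that is the correction of this step, whose barrier is 15.0 kcal/mol in electronic energy and 14.7 kcal/mol in free energy. 31 steps counted for the class: a median correction of -1.6 kcal/mol, four in five between -2.7 kcal/mol and -0.6 kcal/mol; this step's correction lies over that range. With only the electronic barrier of a further step in hand: take off 1.6 kcal/mol, keep 1.1 kcal/mol as margin; at least four of five counted steps lay inside. Here: 13.4 kcal/mol with the median correction, 14.7 kcal/mol by the calculation: 1.3 kcal/mol apart, outside the margin.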